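Notes for later, on one step. What the forecaster had: the drawn structures, the bonds that change, the level, the medium and the question asked. What it lacked: every number from the calculation.

The step as drawn: `CC(=O)[C:3]#[N+:1][S-:4].CS[CH:7]=[CH2:8]>>CS[C@@H:7]1[S:4][N:1]=[C:3](C(C)=O)[CH2:8]1`. As drawn, from left to right, this step is a 1,3-dipolar cycloaddition of a nitrile sulfide to an alkene. Partner A is `CC(=O)[C:3]#[N+:1][S-:4]`, which bears N1, C3 and S4, and partner B is `[CH2:8]=[CH:7]SC`, which bears C7 and C8.

Reading the drawing first. In partner A, C3 carries the acetyl group and is triply bonded to N1, and N1 carries S4, with the formal positive charge on N1 and the formal negative charge on S4. In partner B, C7 carries the methylthio group and one hydrogen, and it is double-bonded to C8, the terminal carbon with two hydrogens. Two new bonds form, C3-C8 and S4-C7. C3-N1 is drawn triple on the left and double on the right, and C8-C7 drops to a single bond. The drawn product holds a five-membered ring with sulfur and nitrogen as neighbours. Going round that ring, the atoms read C7, S4, N1, C3, C8.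

Now the forecaster's line of thought. From the structures one would expect the acetyl group on C3 to pull electron density out of partner A. The forecaster reasoned that partner A would act as the electrophile. It reasoned that the methylthio group on C7 would push density onto C8 and make C8 the nucleophilic end of the alkene. The natural pairing would be C8 with C3. The forecaster reasoned that C7 would carry the developing positive charge next to the sulfur lone pair. The forecaster argued that bonds to sulfur would be intrinsically long and soft. For the saddle point it expected C3-C8 at a normal forming-bond length for two carbons. It expected S4-C7 to stay markedly longer. The forecaster thought that a nitrile sulfide would be a highly reactive partner. It judged that the matched polarization would keep the electronic part of the barrier small. It expected the free-energy barrier to come mainly from the entropy lost in bringing two molecules together. The forecaster reasoned that a strongly exergonic step with long ring bonds would have an early transition state.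

Over to the calculation. The saddle point comes with a single imaginary frequency of 224i cm-1, and the path has a single stage.

Lengths come first. The optimised structure has C3-C8 at 2.24 Å at the transition state. The forecast of 2.15 Å for C3-C8 came out 0.09 Å too short, which counts as a hit. Next comes C3-C8 at 1.51 Å at the product end of the path.

On the sulfur side the picture is S4-C7 at 3.32 Å at the transition state. The forecast of 2.65 Å for S4-C7 came out 0.67 Å too short. Then comes S4-C7 at 1.87 Å at the product end of the path.

Bond orders are Wiberg bond orders in the IAO basis and charges are IAO charges, at B3LYP-D3(BJ)/def2-SVP. How far have the two forming bonds come? They stand at C3-C8 with a bond order of 0.24 at the transition state and S4-C7 with a bond order of 0.11. Two bonds already present in the partners stand at C3-N1 with a bond order of 2.15 and C8-C7 with a bond order of 1.67. C3-C8 has covered 24% of the way to its product bond order, and S4-C7 has covered 11% of the way to its product bond order. The two forming bonds have made 18% of their change in bond order on average. The blind forecast that the transition state would be early holds: this is an early transition state.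

The sequence along the path is next. Along the path S4-C7 lags behind C3-C8. In the motion over the saddle point, of the stretching of the two forming bonds in the imaginary mode, C3-C8 makes up 86%.

Then the orbitals and the flow of charge between the two partners. The gap from the HOMO of partner A to the LUMO of partner B at B3LYP-D3(BJ)/def2-SVP, 6.6 eV, is larger than the gap from the HOMO of partner B to the LUMO of partner A at B3LYP-D3(BJ)/def2-SVP, 3.1 eV. At the saddle, partner B has given up 0.11 e of charge at the transition state, and partner A has taken up 0.11 e of charge at the transition state.

Now the energy side of the step, which I keep apart from the geometry. The level is ωB97M-V/def2-TZVP//B3LYP-D3(BJ)/def2-SVP in the gas phase and the energies are given in free energy (harmonic, 1 atm), unless something else is named; a barrier is counted from the separated molecules. For the cost of reshaping the partners, the electronic distortion energy of partner A at B3LYP-D3(BJ)/def2-SVP in the gas phase, 8.1 kcal/mol, is larger than that of partner B, 1.8 kcal/mol. Against that cost stands an electronic interaction energy of -13.9 kcal/mol between the two distorted partners at the transition state at B3LYP-D3(BJ)/def2-SVP in the gas phase. The step overall comes with a -41.3 kcal/mol reaction energy in free energy (harmonic, 1 atm) between the separate, relaxed molecules of the two sides at ωB97M-V/def2-TZVP//B3LYP-D3(BJ)/def2-SVP in the gas phase.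

The barrier itself is the last item. Keeping the structures of the saddle point and of the minima on both sides as B3LYP-D3(BJ)/def2-SVP gave them, the barrier in free energy (harmonic, 1 atm) above the separated molecules in the gas phase is 9.6 kcal/mol at B3LYP-D3(BJ)/def2-SVP, 17.1 kcal/mol at B3LYP/6-31G(d), 14.0 kcal/mol at M06-2X/6-311+G(d,p), 16.5 kcal/mol at ωB97X-D/def2-TZVP and 15.5 kcal/mol at ωB97M-V/def2-TZVP. The blind forecast of 20.0 kcal/mol for the barrier in free energy (harmonic, 1 atm) above the separated molecules at ωB97M-V/def2-TZVP//B3LYP-D3(BJ)/def2-SVP in the gas phase came out 4.5 kcal/mol too high.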